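`Cc1cc[nH:7][c:2](=[O:4])c1.[OH2:1]`

How does a single water molecule get a hydrogen from N7 over to O4, and what does that cost?

Start with the drawing: `Cc1cc[nH:7][c:2](=[O:4])c1.[OH2:1]>>Cc1cc[n:7][c:2]([OH:4])c1.[OH2:1]`. On the left, N7 carries H7, and its ring neighbour C2 carries O4 through a double bond. The ring has six atoms and also bears a methyl group, on a carbon with no label. The partner is water, whose oxygen O1 carries H1. On the right, O4 carries the former H1, N7 carries no hydrogen, and O1 now carries the former H7. Two bonds form, H7-O1 and O4-H1, and two break, H7-N7 and O1-H1. C2-O4 drops to a single bond. So H7 leaves the ring for the water oxygen, while H1 leaves the water oxygen for the ring. The step drawn here, read from left to right, is a tautomerisation by a 1,3-proton shift over one relay molecule.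

Two conventions come next. For all that follows, read every energy as electronic energy at B3LYP-D3(BJ)/ma-def2-SVP (with p functions on hydrogen) in a conductor-like polarizable continuum model of water unless the sentence names something else, and every barrier as measured from the complex of the two partners; the geometries were optimised in that medium too. Also, bond orders are Wiberg bond orders in the IAO basis.

Now take the path from the reactant end onward. What do O1-H1, O4-H1, H7-N7 and H7-O1 look like partway along? 51% into the stretch of the path in which the bonds change, the electronic energy at B3LYP-D3(BJ)/ma-def2-SVP (with p functions on hydrogen) in a conductor-like polarizable continuum model of water stands at 15.1 kcal/mol above the complex of the two partners; H7-O1 is 1.42 Å long (bond order 0.27), O4-H1 is 1.13 Å long (0.52), H7-N7 is 1.13 Å long (0.62), O1-H1 is 1.36 Å long (0.36). Where does the transition state lie? The transition state lies at 55% of the stretch of the path in which the bonds change. And how high does it stand? The calculation gives a barrier of 15.5 kcal/mol at B3LYP-D3(BJ)/ma-def2-SVP (with p functions on hydrogen) in a conductor-like polarizable continuum model of water, in electronic energy, above the complex of the two partners. Beside it stands a barrier of 16.7 kcal/mol at ωB97M-V/def2-TZVP//B3LYP-D3(BJ)/ma-def2-SVP (with p functions on hydrogen) in a conductor-like polarizable continuum model of water, in electronic energy, above the complex of the two partners.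

Does this transition state count as early, central or late? Early or late is judged here by the bond orders: on average the four forming and breaking bonds have come 57% of their way at the transition state (early under 40%, late over 60%), which makes it central; the place on the way, in per cent of the stretch, is a second measure. At that saddle point, which has come further, O4-H1 or H7-O1? At the transition state, O4-H1 is further along than H7-O1. And which of the two breaking bonds, H7-N7 or O1-H1? At the transition state, H7-N7 is less advanced than O1-H1. How do the two bonds at H1 behave along the path: do they change together or one after the other? Along the path O4-H1 and O1-H1 change together. Along the path the bonds change in one stage.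

Then look at H7-N7 and O1-H1 once more, with H7-O1 and O4-H1 beside them. 97% into the stretch of the path in which the bonds change, the electronic energy at B3LYP-D3(BJ)/ma-def2-SVP (with p functions on hydrogen) in a conductor-like polarizable continuum model of water stands at 6.8 kcal/mol above the complex of the two partners; H7-O1 is 1.00 Å long (bond order 0.70), O4-H1 is 1.00 Å long (0.71), H7-N7 is 1.68 Å long (0.18), O1-H1 is 1.68 Å long (0.14). For the step as a whole, the calculation has a reaction energy of 6.0 kcal/mol at B3LYP-D3(BJ)/ma-def2-SVP (with p functions on hydrogen) in a conductor-like polarizable continuum model of water, in electronic energy, between the minima at the two ends of the path.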